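Let us put the step on the board: `N(/N=C/c1cc(C)c[c:2]c1OC[CH:5]=[CH2:8])=C1\c2c(NC1=O)cccc2>>N(/N=C/c1c2[c:2](cc(c1)C)[CH2:8][CH:5]CO2)=C1/C(Nc2c1cccc2)=O`. On the left, C2 is the radical centre of the benzene ring. The ring carbon next to C2 bears the oxygen of the allyl group. That oxygen carries a methylene group, which is joined to C5, and C5 is doubly bonded to the terminal carbon C8. The long nitrogen chain sits on the ring carbon beyond the oxygen-bearing one. On the right, C8-C2 is a new bond, and C8-C5 becomes single. The drawing shows a closure of a six-membered ring by an aryl radical onto an allyl group.

What should we make of this from the drawing alone? The forecaster reasoned that an aryl radical would be very reactive. It expected a small intrinsic barrier because a strong carbon-carbon bond would form at the expense of a pi bond. The forecaster expected the short tether to be the main cost. It reasoned that the allyl unit would have to twist for C8 to reach the radical orbital at C2. Freezing the rotations of the chain should add an entropy penalty as well. The forecaster concluded that these costs should sit on top of the small intrinsic barrier. It also reasoned that an early transition state, constrained by the ring, should leave the forming bond long.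

Now the geometry. For the double bond we have a C8-C5 distance of 1.32 Å at the path's reactant end, and next to it C8-C5 at 1.34 Å at the saddle. The bond being made stands at C8-C2 at 2.32 Å in the transition structure. On that distance, the forecast of 2.30 Å for C8-C2 came out 0.02 Å too short. In the product we write down C8-C2 at 1.51 Å at the path's product end and C8-C5 at 1.48 Å at the product end of the path.

How high is the climb? For the energies, the zero is the minimum on the reactant side, in gas-phase free energy (1 atm, 298 K, low modes after Grimme). The neural network potential OrbMol v2 yielded both energies and geometries. For this step we get a barrier of 8.8 kcal/mol. The blind forecast of 9.0 kcal/mol for the barrier ended up 0.2 kcal/mol too high. Where does the step finish? Last on the board is a reaction energy of -36.0 kcal/mol, from one end of the path to the other. The path began from one initial conformer. The potential mimics ωB97M-V in def2-TZVPD.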